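`O=[C:5]1[CH2:8][CH:4]=[C:6](c2ncco2)[C@H:7](c2ccccc2)[O:1]1`

The bonds to break are two, C8-C5 and C7-O1, in `O=[C:5]1[CH2:8][CH:4]=[C:6](c2ncco2)[C@H:7](c2ccccc2)[O:1]1>>O=[C:5]=[O:1].c1ccc(/[CH:7]=[C:6](/c2ncco2)[CH:4]=[CH2:8])cc1`, and no bond has to be made between atoms that start apart. As drawn, from left to right, this step is a retro-hetero-Diels-Alder loss of carbon dioxide from a 3,6-dihydro-2-pyranone to a diene.

The reactant is a six-membered ring of O1, C5, C8, C4, C6 and C7, and C5 also carries a carbonyl oxygen outside the ring, which makes C5 the carbon of a cyclic ester. C8 is a methylene group between C5 and C4. C4 carries one hydrogen and has a double bond to C6. C6 bears an oxazole ring, attached through the oxazole carbon that lies between its nitrogen and its oxygen. C7 is the stereocentre: it is bonded to C6 and O1 and carries one hydrogen and a phenyl group.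

C5 and O1 become carbon dioxide, and O1-C5 rises to a double bond. The other four ring atoms make up the open chain of the diene, in the row C8, C4, C6, C7. C8-C4 rises to a double bond, C6-C7 rises to a double bond, and C4-C6 drops to a single bond. In the diene as drawn, the phenyl group on C7 and the oxazole ring on C6 lie on opposite sides of C6-C7.

The level is B3LYP-D3(BJ)/def2-SVP throughout, and the kind of energy is electronic; the geometries are those optimised in the gas phase, and a solvent model enters by single-point energies on them; as its zero a barrier has the reactant at its lowest located minimum. In a conductor-like polarizable continuum model of acetonitrile this step's barrier is 37.3 kcal/mol; in the SMD (solvation model based on density) continuum model of acetonitrile it is 38.4 kcal/mol; that makes a shift of +1.1 kcal/mol. Taking the 493 counted steps of the class together, the median of the shifts is +0.7 kcal/mol, and +0.3 kcal/mol to +1.1 kcal/mol is the span of eight in ten; this step, itself counted, lies at the upper edge of that span. Turning to a further step of this class, the estimate of the barrier in the SMD model of acetonitrile is the value in the conductor-like model of acetonitrile plus 0.7 kcal/mol; the margin that goes with the estimate is 0.4 kcal/mol, the span's greatest distance from the median; what the margin covers is the shift's spread among the counted steps, not a model's error; at 0.4 kcal/mol the margin is over half of the median's 0.7 kcal/mol: the rule says which way the barrier shifts rather than how far. Worked through for this step, 37.3 kcal/mol plus 0.7 kcal/mol equals 38.0 kcal/mol, while the SMD model of acetonitrile gives 38.4 kcal/mol, and that leaves 0.4 kcal/mol, inside the margin; without the 0.7 kcal/mol of the rule the gap is 1.1 kcal/mol. On the same geometries the more reliable ωB97M-V/def2-TZVP puts this step's gas-phase barrier 7.4 kcal/mol higher than B3LYP-D3(BJ)/def2-SVP does.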